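In `Br[C:8]([CH:5]=[CH2:7])=[CH2:4].C[C:3]#[C:6]C#N>>C[C:3]1=[C:6](C#N)[CH2:7][CH:5]=[C:8](Br)[CH2:4]1`, a bromine sits on C8, next to the methylene end C4, and C5, next to the methylene end C7, carries hydrogen. On the alkyne, a methyl group sits on C3 and a cyano group on C6. Two bonds form, C7-C6 and C4-C3, and a six-membered ring closes. C7-C5 and C8-C4 drop to single bonds, C5-C8 rises to a double bond and C6-C3 drops to a double bond.

As drawn, from left to right, this step is a Diels-Alder reaction with an alkyne as the dienophile.

The forecaster reasoned that the cyano group would lower the empty orbital of the alkyne. It expected the methyl group to push back somewhat. The bromine should act as a weak donor through its lone pairs and as an inductive withdrawer. The electronic match should therefore be moderate. Bending the linear alkyne should add to the demands of the step. The barrier should then lie somewhat above the most favourable activated cases. The forecaster reasoned that trading two pi bonds for two new bonds would make the step clearly exothermic. It expected the cyano conjugation in the product to add to that. It assumed that electronic energies without thermal corrections would exaggerate the bond-forming gain.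

For the energies of this step, the level is ωB97M-V/def2-TZVP//B3LYP-D3(BJ)/def2-SVP in the gas phase, the energies are given in electronic energy and a barrier is counted from the separated molecules, unless something else is named. The calculation finds a barrier of 22.7 kcal/mol in electronic energy above the separated molecules at ωB97M-V/def2-TZVP//B3LYP-D3(BJ)/def2-SVP in the gas phase. On the height of this saddle point, the blind forecast of 22.0 kcal/mol for the barrier in electronic energy above the separated molecules at ωB97M-V/def2-TZVP//B3LYP-D3(BJ)/def2-SVP in the gas phase was 0.7 kcal/mol too low, which counts as a hit.

Zero-point energy is the first term to enter. Going from electronic energy to electronic energy with zero-point energy at B3LYP-D3(BJ)/def2-SVP in the gas phase raises the barrier, counted from the separated molecules, by 1.4 kcal/mol. The saddle point then shows a barrier of 24.1 kcal/mol in electronic energy with zero-point energy above the separated molecules at ωB97M-V/def2-TZVP//B3LYP-D3(BJ)/def2-SVP in the gas phase. Enthalpy is the next kind of energy. Going from electronic energy to enthalpy at B3LYP-D3(BJ)/def2-SVP in the gas phase moves the barrier, counted from the separated molecules, by 0.8 kcal/mol: the two values count as about the same. This kind of energy brings a barrier of 23.5 kcal/mol in enthalpy above the separated molecules at ωB97M-V/def2-TZVP//B3LYP-D3(BJ)/def2-SVP in the gas phase. Free energy comes next, first with harmonic modes and a fixed pressure. Going from electronic energy to free energy (harmonic, 1 atm) at B3LYP-D3(BJ)/def2-SVP in the gas phase raises the barrier, counted from the separated molecules, by 13.1 kcal/mol. The saddle point here shows a barrier of 35.8 kcal/mol in free energy (harmonic, 1 atm) above the separated molecules at ωB97M-V/def2-TZVP//B3LYP-D3(BJ)/def2-SVP in the gas phase. A separate treatment of the low modes is the following refinement. Going from electronic energy to free energy (low modes after Grimme, 1 atm) at B3LYP-D3(BJ)/def2-SVP in the gas phase raises the barrier, counted from the separated molecules, by 13.7 kcal/mol. This treatment yields a barrier of 36.4 kcal/mol in free energy (low modes after Grimme, 1 atm) above the separated molecules at ωB97M-V/def2-TZVP//B3LYP-D3(BJ)/def2-SVP in the gas phase.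

The standard state of a free energy for a dissolved species is a fixed reference concentration on the molar scale, in place of a fixed reference pressure. Going from electronic energy to free energy (harmonic, 1 M) at B3LYP-D3(BJ)/def2-SVP in the gas phase raises the barrier, counted from the separated molecules, by 11.2 kcal/mol. That scale brings a barrier of 33.9 kcal/mol in free energy (harmonic, 1 M) above the separated molecules at ωB97M-V/def2-TZVP//B3LYP-D3(BJ)/def2-SVP in the gas phase. Going from electronic energy to free energy (low modes after Grimme, 1 M) at B3LYP-D3(BJ)/def2-SVP in the gas phase raises the barrier, counted from the separated molecules, by 11.8 kcal/mol. The final free-energy value is a barrier of 34.5 kcal/mol in free energy (low modes after Grimme, 1 M) above the separated molecules at ωB97M-V/def2-TZVP//B3LYP-D3(BJ)/def2-SVP in the gas phase.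

The step has a -63.3 kcal/mol reaction energy in electronic energy between the minima at the two ends of the path at ωB97M-V/def2-TZVP//B3LYP-D3(BJ)/def2-SVP in the gas phase. The same path has a -61.4 kcal/mol reaction energy in electronic energy between the minima at the two ends of the path at B3LYP-D3(BJ)/def2-SVP in the gas phase. The two sides show a -65.4 kcal/mol reaction energy in electronic energy between the separate, relaxed molecules of the two sides at ωB97M-V/def2-TZVP//B3LYP-D3(BJ)/def2-SVP in the gas phase. The blind forecast of -52.0 kcal/mol for the reaction energy in electronic energy between the separate, relaxed molecules of the two sides at ωB97M-V/def2-TZVP//B3LYP-D3(BJ)/def2-SVP in the gas phase was 13.4 kcal/mol too high.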